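What do the drawn structures alone say? In `C/[CH:5]=[CH:3]\N` the double bond C3-C5 bears an amino group on C3 and a methyl group on C5. In `C[N:8](O)[CH2:2]O` the methylene carbon C2 bears a hydroxyl group and is bonded to N8, and N8 itself bears a methyl and a hydroxyl group. The product is one molecule, `C[CH:5]([CH:3](N)[N:8](C)O)[CH2:2]O`. Set beside the reactants, it has two new bonds: C2-C5 forms and N8-C3 forms. One bond, C2-N8, breaks, and C3-C5 drops to a single bond. The four reacting atoms make a ring of four at the saddle point.

What would one say about that saddle point with no computer at hand? The forecaster reasoned that the amino group would push electron density toward C5 and make that carbon the attacking one. It thought that the hydroxyl group on C2 could steady positive charge there as N8 departs, and that N8 would leave readily. The forecaster therefore expected C2-N8 to be stretched well beyond a normal single bond while C2-C5 would still be long. C2-N8 should then be further along than C2-C5. For the barrier, the forecaster argued that unscreened charge separation and the four-centre shape would make it costly, but that the two helping groups should keep it under that of an unassisted addition of this kind.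

Bond orders (Wiberg, IAO basis) and IAO charges are ours, at B3LYP-D3(BJ)/def2-SVP on the geometries of the RGD1 data set. The saddle point and the energies are that set's own: electronic energies at B3LYP-D3/TZVP in the gas phase, each side as the set optimised it, each molecule on its own. The set assigned the saddle point to this reaction with a trained classifier, and it reports no path followed from it at a DFT level.

How long are the three forming and breaking bonds in that one picture? The optimised saddle point has 2.52 Å for C2-C5 and 1.56 Å for N8-C3 and 2.06 Å for C2-N8 at the transition state. For the breaking bond, the forecast of 2.05 Å for C2-N8 is 0.01 Å shorter than the calculated value and counts as a hit. The forecast of 2.25 Å for C2-C5 is 0.27 Å shorter than the calculated value.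

Lengths of unlike bonds are hard to weigh against each other, and shares of change in bond order are the fairer measure. On C2-N8 against C2-C5: the forecast that C2-N8 would be further along than C2-C5 at the transition state holds: C2-N8 is further along than C2-C5 at the transition state; by the shares of their change, 61% for C2-N8 and 38% for C2-C5. What of the bond to C3? Here N8-C3 stands at 85% of its change in bond order, and at the transition state, N8-C3 is further along than C2-N8. The former double bond shows a C3-C5 bond order of 1.10 at the transition state. Which side does the picture look like as a whole? On average the three forming and breaking bonds stand at 61% of their change in bond order, and the transition state is late.

How high is the climb? The calculation finds a barrier above the separate reactants that comes to 70.3 kcal/mol. As to that height, the blind forecast of 36.0 kcal/mol for the barrier lies 34.3 kcal/mol under the calculated value. How do the two sides compare? They are separated by a reaction energy of -21.0 kcal/mol. The way back then faces a reverse barrier of 91.4 kcal/mol above the product.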